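Two bonds have to be made or broken in `c1ccc([C@@H:9]([CH:5]=[CH2:1])[O:7][C:3]#[N:2])nc1>>c1ccc(/[CH:9]=[CH:5]\[CH2:1][N:2]=[C:3]=[O:7])nc1`: N2-C1 forms and O7-C9 breaks. As drawn, from left to right, this step is a [3,3]-sigmatropic rearrangement of an allylic cyanate or thiocyanate to an isocyanate or isothiocyanate. The reactant is a cyanate ester: O7 is bonded to C9 and to C3, and C3 carries a triple bond to N2. C9 is a stereocentre, drawn with a defined configuration, and it bears one hydrogen, a vinyl group made up of C5 and C1, and a pyridine ring, joined through the ring carbon next to the ring nitrogen. C1 is the methylene end of that vinyl group. The product is an isocyanate, with N2 on C1. In the same step C3-O7 rises to a double bond and N2-C3 drops to a double bond. Along the carbon chain, C9-C5 rises to a double bond and C5-C1 drops to a single bond. The new alkene is drawn cis, with the pyridine ring on C9 and the methylene carbon C1 on C5 on the same side, and C9 is no stereocentre in the product. At the saddle point the reacting atoms form a ring of six atoms. The structures are the gas-phase ones throughout, and a solvent model is laid on them in single-point calculations; barriers are told in electronic energy, at B3LYP-D3(BJ)/def2-SVP; each barrier stands above the reactant at its lowest located minimum. This step has a barrier of 8.7 kcal/mol in a conductor-like polarizable continuum model of acetonitrile and one of 7.8 kcal/mol in the SMD (solvation model based on density) continuum model of acetonitrile, and the shift is -0.9 kcal/mol. With 384 steps of this class counted, the same change of model shifts the barrier by -0.7 kcal/mol in the median, and by -1.3 kcal/mol to -0.3 kcal/mol in eight of ten; this step is one of the counted; it lies within that span. For a further step that belongs to this class, take 0.7 kcal/mol off its barrier in the conductor-like model of acetonitrile to estimate the one in the SMD model of acetonitrile; the margin that goes with the estimate is 0.6 kcal/mol, the farthest that the span runs from its median; the margin speaks of the shift alone and leaves open whether either model is right; with 0.6 kcal/mol of margin on 0.7 kcal/mol, eight cases of ten share the sign of the shift, while its size runs from -1.3 kcal/mol to -0.3 kcal/mol. Carried out on this step, the rule gives 8.7 kcal/mol less 0.7 kcal/mol, that is 8.0 kcal/mol, and the calculation in the SMD model of acetonitrile has 7.8 kcal/mol, and that leaves 0.2 kcal/mol, inside the margin; had nothing been taken off, 0.9 kcal/mol would lie between the two.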